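`CC(=O)c1ccc([SiH2:4][CH2:6]/[CH:8]=[CH:3]/C)cc1`

Two bonds to keep an eye on here, Si4-C3 to make and Si4-C6 to break: `CC(=O)c1ccc([SiH2:4][CH2:6]/[CH:8]=[CH:3]/C)cc1>>CC(=O)c1ccc([SiH2:4][C@@H:3](C)[CH:8]=[CH2:6])cc1`. The step drawn here, read from left to right, is a 1,3-silyl shift of an allylsilane.

The reactant is one molecule and the product is an isomer of it. Si4 carries two hydrogens, a benzene ring and the methylene carbon C6. On the benzene ring an acetyl group stands para to Si4, and neither the ring nor the acetyl group takes part in the bond changes. C6 bears two hydrogens and is bonded to C8. C8 bears one hydrogen and is joined by a double bond to C3. C3 bears one hydrogen and a methyl group, and as drawn that methyl group and C6 stand trans across the C8-C3 double bond. So the reacting chain is three carbons long, C6, C8, C3, with silicon on one end and the methyl group on the other.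

Si4 has to leave C6 and end up on C3, the other end of the chain. Si4-C3 forms and Si4-C6 breaks. C6-C8 rises to a double bond and C8-C3 drops to a single bond. Every hydrogen stays on the atom that carries it in the reactant, and the chain keeps its three carbons in the same sequence.

In the product, C3 bears Si4, its hydrogen, its methyl group and C8: four different groups, so C3 is a stereocentre, drawn as one enantiomer. C6 is now the terminal methylene of a vinyl group, with C8 as its inner carbon.

Electronic energies in the gas phase, barriers from the reactant at its lowest located minimum; both levels on geometries from B3LYP-D3(BJ)/def2-SVP. This step's barrier reads 48.8 kcal/mol at B3LYP-D3(BJ)/def2-SVP and 46.2 kcal/mol at ωB97M-V/def2-TZVP, a move by -2.6 kcal/mol. That move has a median of -1.5 kcal/mol in its class (138 steps computed alike) and runs from -2.7 kcal/mol to 0.0 kcal/mol in eight of ten: this step lies inside that span. In eight of ten or more of these steps the class's median, added to the barrier at B3LYP-D3(BJ)/def2-SVP, gave the barrier at ωB97M-V/def2-TZVP to within 1.5 kcal/mol: on a next step of the class computed alike allow for that much. This step's own sum, 47.3 kcal/mol, misses its barrier at ωB97M-V/def2-TZVP by 1.1 kcal/mol: within the allowance; taken as it is, the barrier at B3LYP-D3(BJ)/def2-SVP misses that at ωB97M-V/def2-TZVP by 2.6 kcal/mol; this step is itself among the 138 steps counted.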